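`CC[c:6]1o[cH:2][cH:5][cH:4]1.O=C[C:8](Br)=[CH2:1]`

Six atoms carry every change of bonding in this case: C6, C4, C5 and C2 of the furan ring, and C8 and C1 of the alkene. At the saddle point these reacting atoms form a ring of six, and the arrangement there is endo, with the aldehyde partner s-cis. The diene is `CC[c:6]1[cH:4][cH:5][cH:2]o1`, in which C6 bears the ethyl group and C2 a hydrogen. Its partner is `[CH2:1]=[C:8](Br)C=O`, where C8 holds both the bromine and the formyl group and C1 is the methylene end. The labelled equation is `CC[c:6]1o[cH:2][cH:5][cH:4]1.O=C[C:8](Br)=[CH2:1]>>CC[C@@:6]12O[C@@H:2]([CH:5]=[CH:4]1)[C@@:8](Br)(C=O)[CH2:1]2`.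

Reading the drawn structures forward, two bonds form: C6-C1 forms, and C2-C8 forms. Within the former furan, C6-C4 drops to a single bond and C5-C2 drops to a single bond, while C4-C5 rises to a double bond. In the alkene, C1-C8 drops to a single bond. The product `CC[C@:6]12[CH:4]=[CH:5][C@H:2](O1)[C@@:8](Br)(C=O)[CH2:1]2` is an oxygen-bridged bicycle in which the ring oxygen still joins C6 and C2.

The saddle point and the minima on both sides were optimised at B3LYP-D3(BJ)/def2-SVP in the gas phase; every other level enters as a single point on those geometries. What is open is this: how high is the barrier, and how does the number differ once another level is applied to the same structures? For the convention, barriers are counted from the separated molecules; unless something else is named they are given in electronic energy, in the gas phase, at B3LYP-D3(BJ)/def2-SVP.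

The shifts are taken before the barriers, with the change of basis set at the head of the list. In the calculation, going from B3LYP-D3(BJ)/def2-SVP to B3LYP-D3(BJ)/6-31G(d)//B3LYP-D3(BJ)/def2-SVP, in electronic energy in the gas phase, moves the barrier, counted from the separated molecules, by 0.9 kcal/mol, which counts as about the same. With the basis set of the geometry retained, going from B3LYP-D3(BJ)/def2-SVP to PBE0-D3(BJ)/def2-SVP//B3LYP-D3(BJ)/def2-SVP, in electronic energy in the gas phase, lowers the barrier, counted from the separated molecules, by 3.1 kcal/mol. For the remaining level, going from B3LYP-D3(BJ)/def2-SVP to ωB97X-D/def2-SVP//B3LYP-D3(BJ)/def2-SVP, in electronic energy in the gas phase, raises the barrier, counted from the separated molecules, by 2.9 kcal/mol.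

The barriers themselves come in the same order of levels. At the geometry's own level the computed result is a barrier in electronic energy above the separated molecules at B3LYP-D3(BJ)/def2-SVP in the gas phase that comes to 10.6 kcal/mol. The other basis set gives a barrier in electronic energy above the separated molecules at B3LYP-D3(BJ)/6-31G(d)//B3LYP-D3(BJ)/def2-SVP in the gas phase that comes to 9.7 kcal/mol. Next stands a barrier in electronic energy above the separated molecules at PBE0-D3(BJ)/def2-SVP//B3LYP-D3(BJ)/def2-SVP in the gas phase that comes to 7.5 kcal/mol. The series of barriers closes with a barrier in electronic energy above the separated molecules at ωB97X-D/def2-SVP//B3LYP-D3(BJ)/def2-SVP in the gas phase that comes to 13.5 kcal/mol.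

What does each level assign to the reaction as a whole? The optimisation level yields a -9.9 kcal/mol reaction energy in electronic energy between the separate, relaxed molecules of the two sides at B3LYP-D3(BJ)/def2-SVP in the gas phase. The single points supply a -11.6 kcal/mol reaction energy in electronic energy between the separate, relaxed molecules of the two sides at B3LYP-D3(BJ)/6-31G(d)//B3LYP-D3(BJ)/def2-SVP in the gas phase, then a -18.4 kcal/mol reaction energy in electronic energy between the separate, relaxed molecules of the two sides at PBE0-D3(BJ)/def2-SVP//B3LYP-D3(BJ)/def2-SVP in the gas phase, and a -15.1 kcal/mol reaction energy in electronic energy between the separate, relaxed molecules of the two sides at ωB97X-D/def2-SVP//B3LYP-D3(BJ)/def2-SVP in the gas phase.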